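`[CH2:7]=[CH:4][CH:5]=[O:9].C1C[CH:1]=[CH:3]1`

The one change: the carbonyl carbon C5 of the enone carries a hydrogen in the formyl member `[CH2:7]=[CH:4][CH:5]=[O:9]` and a trifluoromethyl group in the trifluoroacetyl member `[CH2:7]=[CH:4][C:5](=[O:9])C(F)(F)F`. The partner, `[CH:1]1=[CH:3]CC1`, is a four-membered ring with one double bond, and it is identical in the two reactions. Seen from C4, the whole acyl group is what varies.

Where does the swapped group sit relative to the reacting atoms? C5 itself forms no new bond. It is bonded to O9, which bonds to C1, and to C4, which is bonded to C7, the methylene end that bonds to C3. For the trifluoroacetyl member the full picture is `FC(F)(F)[C:5]([CH:4]=[CH2:7])=[O:9].C1C[CH:1]=[CH:3]1>>FC(F)(F)[C:5]1=[CH:4][CH2:7][C@@H:3]2CC[C@@H:1]2[O:9]1`. Reading the drawn structures: C7-C3 forms and O9-C1 forms, C4-C5 rises to a double bond, and C7-C4, C5-O9 and C3-C1 each drop to a single bond. The reacting atoms form a ring of six atoms at the saddle point, endo for both members.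

Questions to keep open while going through this. How high is each barrier? Which of the two new bonds has come further at each saddle point? Do the charges on the bond-forming atoms differ between the members? Where does the step end in energy?

Convention for the energies: barriers are counted from the separated molecules; unless something else is named they are given in electronic energy, in the gas phase, at ωB97M-V/def2-TZVP//B3LYP-D3(BJ)/def2-SVP. On the barrier, the calculation finds that from the formyl member to the trifluoroacetyl member the barrier in electronic energy above the separated molecules at ωB97M-V/def2-TZVP//B3LYP-D3(BJ)/def2-SVP in the gas phase goes down by 4.8 kcal/mol, from 20.1 kcal/mol to 15.3 kcal/mol.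

Now the saddle points. A note on terms: by bond order is meant the Wiberg bond order in the IAO basis, by charge the IAO charge, at B3LYP-D3(BJ)/def2-SVP. The swapped group is one atom away from O9. The bond to ask about next is O9-C1, set against C7-C3. In the optimised structures, at the transition state of the trifluoroacetyl member, C7-C3 is further along than O9-C1, and at the transition state of the formyl member, C7-C3 is further along than O9-C1. As for the place along the path, the transition state is early in both members. Setting the two side by side atom by atom, the two members are about the same in the share of its change in bond order that C7-C3 has made, the share of its change in bond order that O9-C1 has made, the charge on C7, the charge on O9, the charge on C3 and the charge on C1, all at the transition state.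

Then the end of the step: the reaction energy in electronic energy between the separate, relaxed molecules of the two sides at ωB97M-V/def2-TZVP//B3LYP-D3(BJ)/def2-SVP in the gas phase for the formyl member, -36.0 kcal/mol, is higher than that for the trifluoroacetyl member, -39.5 kcal/mol.

To finish, the barriers at the level of the geometries themselves: the barrier in electronic energy above the separated molecules at B3LYP-D3(BJ)/def2-SVP in the gas phase for the trifluoroacetyl member, 8.5 kcal/mol, is lower than that for the formyl member, 13.9 kcal/mol.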